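`C[C:4]1=[C:8](C)[C@@H:3](c2cccnc2)[C:7]1=O`

Bonds to sort out here, by label: C7-C3, C7-C4, C8-C3 and C4-C8, all in `C[C:4]1=[C:8](C)[C@@H:3](c2cccnc2)[C:7]1=O>>C[C:4](/[C:8](C)=[CH:3]/c1cccnc1)=[C:7]=O`.

The step drawn here, read from left to right, is an electrocyclic ring opening of a cyclobutenone to a vinylketene.

The left side, `CC1=C(C)[C@@H](c2cccnc2)C1=O`, is a cyclobutenone: a four-membered all-carbon ring holding a ketone and one ring double bond. The right side, `CC(=C=O)/C(C)=C/c1cccnc1`, is an open chain with a ketene at one end, and the four-membered ring is gone. Its only ring is the pyridine.

C7-C3 breaks, and that is the one bond in the drawing that disappears outright. No bond joins two atoms that were apart on the left; the other three changes are changes of drawn bond type between atoms already joined. C7-C4 rises to a double bond, which makes C7 the middle carbon of the ketene, double-bonded to C4 on one side and to its oxygen on the other. C8-C3 rises to a double bond, and this is the new alkene. C4-C8 drops to a single bond, and it now links the ketene to that alkene.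

C4 and C8 each carry a methyl group. C3 carries one hydrogen and the pyridine ring, attached through a ring carbon with one carbon between it and the nitrogen. On the left C3 is a stereocentre, drawn with a defined configuration. On the right it is an alkene carbon, and the drawing fixes C8-C3 with the pyridine ring trans to C4.

Everything here is at B3LYP-D3(BJ)/def2-SVP in the gas phase, the geometries and harmonic frequencies too; the class is one in which one molecule becomes another; a reaction energy here is the product side's energy less the reactant side's, taken between the minima at the two ends of the path; free energies are for ideal gases at 298.15 K, each species at 1 atm.

For this step the calculation gives a reaction energy of 4.3 kcal/mol in electronic energy and of 3.9 kcal/mol in free energy: its correction is -0.4 kcal/mol.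

-0.4 kcal/mol is the zero-point, thermal enthalpy and entropy terms together; with the count of molecules unchanged, translation carries over and rotation nearly so.

Taking every class together, over 550 computed steps in which one molecule becomes another, none larger than 23 non-hydrogen atoms, the corrections centre on a median of +0.7 kcal/mol, with four in five between -1.8 kcal/mol and +3.6 kcal/mol; for a step whose class is not counted, that gives: electronic reaction energy plus 0.7 kcal/mol, margin 2.9 kcal/mol.

In this class by itself 127 steps are counted: a median correction of -1.6 kcal/mol, with four in five from -2.4 kcal/mol to -0.8 kcal/mol; the step told here stands over that range.

For a further step of the class: take 1.6 kcal/mol off its electronic reaction energy to obtain the one in free energy; margin 0.8 kcal/mol, as far as that range reaches from the median; the margins told here describe the correction's spread, not the reaction energy's accuracy.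

For this step the count of molecules alone leads to 5.0 kcal/mol, the calculation to 3.9 kcal/mol: a gap of 1.1 kcal/mol, inside the count's margin of 2.9 kcal/mol.

The class's rule yields 4.3 kcal/mol less 1.6 kcal/mol, that is 2.7 kcal/mol, and leaves 1.2 kcal/mol to the computed 3.9 kcal/mol: outside the class's margin of 0.8 kcal/mol; on this step the rule by the count of molecules is the closer of the two.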